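`O=[N+]([O-])c1cccc(/[N:2]=[CH:3]/[O:9][c:1]2ccccc2)c1>>O=[N+]([O-])c1cccc([N:2]([CH:3]=[O:9])[c:1]2ccccc2)c1`

`COc1cccc(/[N:2]=[CH:3]/[O:9][c:1]2ccccc2)c1>>COc1cccc([N:2]([CH:3]=[O:9])[c:1]2ccccc2)c1`

As drawn, from left to right, either reaction is a Chapman rearrangement.

One group separates the two starting materials: the 3-nitrophenyl member carries a nitro group on its nitrogen-bound ring, and at that same ring position the 3-methoxyphenyl member carries a methoxy group. The rest of the two drawings is identical. Each starting material is an aryl formimidate of phenol. Its central carbon, C3, bears one hydrogen, a single bond to the oxygen O9 and a double bond to the nitrogen N2. O9 holds an unsubstituted phenyl ring through the ring carbon C1, and N2 holds the substituted ring.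

The bond changes are the same for both members. C1-N2 forms and C1-O9 breaks, so the phenyl ring leaves oxygen and ends up on nitrogen. O9-C3 rises to a double bond and C3-N2 drops to a single bond.

The changed group stands on no reacting atom and on no neighbour of one. N2 is bound to a ring carbon; one further ring carbon lies beyond it, and the next one round the ring, meta to the nitrogen-bearing position, holds the nitro or methoxy group.

The products are formamides with two aryl rings on nitrogen. N2 holds C1, C3 and the substituted ring, and C3 holds a hydrogen and a double bond to O9.

The two barriers have the same kind of zero: the reactant at its lowest located minimum; which barrier is the lower is said only for gaps over 1.0 kcal/mol; one set of geometries, from B3LYP-D3(BJ)/def2-SVP, serves both levels; every barrier below is an electronic energy in the gas phase.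

For the 3-nitrophenyl member the barrier at B3LYP-D3(BJ)/def2-SVP is 45.1 kcal/mol, for the 3-methoxyphenyl member it is 44.1 kcal/mol; the gap, 1.0 kcal/mol, is too close to call.

The barriers at B3LYP-D3(BJ)/def2-TZVP are 44.1 kcal/mol for the 3-nitrophenyl member and 42.5 kcal/mol for the 3-methoxyphenyl member; between the two lies a gap of 1.6 kcal/mol, the 3-methoxyphenyl member being the lower.

From B3LYP-D3(BJ)/def2-SVP to B3LYP-D3(BJ)/def2-TZVP the 3-nitrophenyl member's barrier moves by -1.0 kcal/mol and the 3-methoxyphenyl member's by -1.6 kcal/mol; the gap, the 3-methoxyphenyl member's barrier less the 3-nitrophenyl member's, goes from -1.0 kcal/mol to -1.6 kcal/mol: a move of 0.6 kcal/mol.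

For the 178 pairs counted in this class, which 132 reactions make up, a barrier's move has a median size of 0.6 kcal/mol, a gap's move one of 0.3 kcal/mol, and eight of ten gaps move by no more than 0.7 kcal/mol; 99 of the pairs have a gap that is called at B3LYP-D3(BJ)/def2-SVP: at B3LYP-D3(BJ)/def2-TZVP the order is kept in 83 of these, turned round in none and too close to call in 16; this pair is one of those counted.

With a further pair of the class in view, the gap at B3LYP-D3(BJ)/def2-SVP stands for the gap at B3LYP-D3(BJ)/def2-TZVP, give or take 0.7 kcal/mol in eight cases of ten; a barrier by itself moves by 0.6 kcal/mol in the median, at least twice as far as a gap (0.3 kcal/mol); these numbers are on the change of level alone, not on how true either level is.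

Here the gap moves by 0.6 kcal/mol, which is within the allowance of 0.7 kcal/mol; too close to call at B3LYP-D3(BJ)/def2-SVP, the pair's order is called at B3LYP-D3(BJ)/def2-TZVP: the 3-methoxyphenyl member has the lower barrier.

How often such an estimate holds was counted on some computed cases of the class; for further cases it may hold less often.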